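Start with the bonds you have to make and break in this reaction: `Cl[C:4]([CH:6]=[C:9]=[O:8])=[O:2].CCO[C:3]#[CH:1]>>CCO[c:3]1[o:2][c:4](Cl)[cH:6][c:9](=[O:8])[cH:1]1`. As drawn, from left to right, this step is a [4+2] cycloaddition of an alpha-oxoketene with an alkyne to a 4H-pyran-4-one. You have to make O2-C3 and C9-C1, and those are the two new bonds. What do you have to break? No pair of atoms comes apart completely; what you give up is multiple bonding. On the left stand two molecules. One is the alpha-oxoketene, `[O:8]=[C:9]=[CH:6][C:4](=[O:2])Cl`: C9 carries O8 and is double-bonded to C6, and C6 is joined to C4, which carries chlorine and is double-bonded to O2. The other is the alkyne, `[CH:1]#[C:3]OCC`, with an ethoxy group on C3 and a hydrogen on C1. On the right stands one molecule, `CCO[c:3]1[cH:1][c:9](=[O:8])[cH:6][c:4](Cl)[o:2]1`. Its ring has six atoms, one of them an oxygen. Which oxygen is that? It is O2, now bonded to both C3 and C4. O2-C4 drops to a single bond, C4-C6 rises to a double bond, and C6-C9 drops to a single bond. And the triple bond C3-C1? On the product side you draw it as a double bond. Only the level of the energy changes: the geometries are those of B3LYP-D3(BJ)/def2-SVP; all energies are electronic energies in the gas phase; a reaction energy is the difference between the separate, relaxed molecules of the two sides. The reaction energy of this step is -61.9 kcal/mol at B3LYP-D3(BJ)/def2-SVP, -55.5 kcal/mol at B3LYP-D3(BJ)/def2-TZVP: the reaction energy shifts by +6.4 kcal/mol. Within the class, over 277 counted steps, the shift has a median of +7.7 kcal/mol, eight of ten from +7.0 kcal/mol to +8.8 kcal/mol; among those counted, this step lies under that span. As to a further step of the class, its reaction energy at B3LYP-D3(BJ)/def2-SVP plus 7.7 kcal/mol stands for the one at B3LYP-D3(BJ)/def2-TZVP; the margin is 1.1 kcal/mol (how far the span above reaches from its median); it is the shift's spread that the margin measures: how near either level comes to the true value is another matter. On this step: -61.9 kcal/mol plus 7.7 kcal/mol gives -54.2 kcal/mol; the value computed at B3LYP-D3(BJ)/def2-TZVP is -55.5 kcal/mol; 1.3 kcal/mol apart, outside the margin.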